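`COC(=O)[C:7]1=[CH:4][C@H:9]2C[C@@H](C(N)=O)[C@@H:3]1[O:5][C:1]2=O`

The structures put a methyl ester group on C7 and a carboxamide group on the ring carbon next to C3: `COC(=O)[C:7]1=[CH:4][C@H:9]2C[C@@H](C(N)=O)[C@@H:3]1[O:5][C:1]2=O>>COC(=O)[C:7]1=[CH:3][C@H](C(N)=O)C[CH:9]=[CH:4]1.O=[C:1]=[O:5]`. The step drawn here, read from left to right, is a retro-Diels-Alder loss of carbon dioxide from the bicyclic adduct of a 2-pyrone and an alkene.

What is the reactant? It is a bicyclic lactone with C3 and C9 as its bridgeheads, each bearing one hydrogen. Three two-atom bridges join these bridgeheads. The first runs through C7 and C4, which share a double bond, with C7 bonded to C3 and C4 bonded to C9. C7 carries no hydrogen, and C4 carries one. The second bridge runs through the carbon with the carboxamide group, bonded to C3, and a methylene carbon, bonded to C9. The third is the lactone bridge, with O5 on C3 and C1 on C9. C1 also bears a carbonyl oxygen. The first two bridges and the bridgeheads make up a six-membered carbocycle.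

Which bonds break? C9-C1 breaks, and C3-O5 breaks. The lactone bridge leaves as carbon dioxide, `O=[C:1]=[O:5]`, and within it O5-C1 rises to a double bond.

What becomes of the six-membered ring? C4-C7 drops to a single bond, C9-C4 rises to a double bond, and C7-C3 rises to a double bond. The ring that remains is a cyclohexadiene, `COC(=O)[C:7]1=[CH:3][C@H](C(N)=O)C[CH:9]=[CH:4]1`. C3 and C9 are stereocentres in the reactant, and in this product each is a doubly bonded ring carbon with one hydrogen.

As its zero a barrier has the reactant at its lowest located minimum; the level is B3LYP-D3(BJ)/def2-SVP throughout, and the kind of energy is electronic; nothing was optimised in a solvent model: the gas-phase geometries are kept, and the energy in such a model is computed on them as they are. This step's barrier stands at 33.2 kcal/mol in the gas phase and at 31.7 kcal/mol in a conductor-like polarizable continuum model of acetonitrile; that makes a shift of -1.5 kcal/mol. In the class as counted, 400 steps, the median of the shifts is -1.8 kcal/mol, and -2.4 kcal/mol to -0.8 kcal/mol is the span of eight in ten; this step belongs to those counted and lies within that span. Should a further step of the class come up, the barrier in the gas phase less 1.8 kcal/mol serves as the estimate of the one in the conductor-like model of acetonitrile, in most cases within 1.0 kcal/mol, the span's greatest distance from the median; the margin is as wide as the shift scatters in the class and says nothing of a model's accuracy; more than half of the median shift is margin here (1.0 kcal/mol of 1.8 kcal/mol): the direction carries to a further step, the size much less so. Taking this step as the case, 33.2 kcal/mol less 1.8 kcal/mol is 31.4 kcal/mol, and the calculation in the conductor-like model of acetonitrile has 31.7 kcal/mol, a distance of 0.3 kcal/mol, inside the margin; had nothing been taken off, 1.5 kcal/mol would lie between the two.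

How often such an estimate holds was counted on some computed cases of the class; for further cases it may hold less often.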